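`Br[C@H:6]1[CH:9]=[CH:7][S:5]1`

Note to self: keep straight which barrier I mean for this one. Bromine and one hydrogen sit on C6, and C6 is bonded to S5 and C9 in the four-membered ring of `Br[C@H:6]1[CH:9]=[CH:7][S:5]1`. C7 and C9 each carry one hydrogen and share the ring's double bond, and S5 carries nothing beyond its two ring bonds. The product is `Br/[CH:6]=[CH:9]/[CH:7]=[S:5]`, an open chain with sulfur at one end and bromine at the other. Comparing the two drawings, S5-C6 breaks. S5-C7 rises to a double bond, C9-C6 rises to a double bond, and C7-C9 drops to a single bond.

The step drawn here, read from left to right, is a four-electron ring opening of a 2H-thiete.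

Three things stay open. How high is the saddle point between these two minima? From which starting point is that height counted? And how far does the number move when the same geometries are taken to other levels?

The convention for these notes: unless something else is named, an energy here is an electronic energy at ωB97M-V/def2-TZVP on geometries from B3LYP-D3(BJ)/def2-SVP in the gas phase and a barrier is counted from the reactant at its lowest located minimum. The calculation gives the step a 24.7 kcal/mol barrier in electronic energy above the reactant at its lowest located minimum at ωB97M-V/def2-TZVP//B3LYP-D3(BJ)/def2-SVP in the gas phase.

Now the starting point. The path has its own minimum at the reactant end, and counting from that minimum gives a 24.7 kcal/mol barrier in electronic energy above the minimum at the reactant end of the path at ωB97M-V/def2-TZVP//B3LYP-D3(BJ)/def2-SVP in the gas phase.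

Next the level. The saddle point and both minima keep their geometries while the energy method changes. With the saddle point and the minima on both sides kept as optimised at B3LYP-D3(BJ)/def2-SVP, the barrier in electronic energy above the reactant at its lowest located minimum in the gas phase comes to 17.6 kcal/mol at B3LYP-D3(BJ)/def2-SVP, 17.8 kcal/mol at B3LYP-D3(BJ)/6-31G(d), 24.2 kcal/mol at ωB97X-D/def2-TZVP and 24.7 kcal/mol at ωB97M-V/def2-TZVP. Start from the level that made the geometries: going from B3LYP-D3(BJ)/def2-SVP to B3LYP-D3(BJ)/6-31G(d)//B3LYP-D3(BJ)/def2-SVP, in electronic energy in the gas phase, moves the barrier, counted from the reactant at its lowest located minimum, by 0.2 kcal/mol: the two values count as about the same. From that same start, going from B3LYP-D3(BJ)/def2-SVP to ωB97X-D/def2-TZVP//B3LYP-D3(BJ)/def2-SVP, in electronic energy in the gas phase, raises the barrier, counted from the reactant at its lowest located minimum, by 6.6 kcal/mol.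

Last, where the step leads. The step has a -2.6 kcal/mol reaction energy in electronic energy between the minima at the two ends of the path at ωB97M-V/def2-TZVP//B3LYP-D3(BJ)/def2-SVP in the gas phase. The same path has a -9.5 kcal/mol reaction energy in electronic energy between the minima at the two ends of the path at B3LYP-D3(BJ)/def2-SVP in the gas phase.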